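`FC(F)(F)[C:9]#[N+:5][S-:7].c1coc([C:1]#[N:6])n1`

Where along its path does the saddle point of the step below lie, and how does that place stand among the steps of its class?

A trifluoromethyl group sits on C9 of `FC(F)(F)[C:9]#[N+:5][S-:7]`, and an oxazole ring sits on C1 of `c1coc([C:1]#[N:6])n1`. On the product side stands `FC(F)(F)[c:9]1[n:5][s:7][c:1](-c2ncco2)[n:6]1`. The step drawn here, read from left to right, is a 1,3-dipolar cycloaddition of a nitrile sulfide to a nitrile.

In the nitrile sulfide, C9 carries the trifluoromethyl group and a triple bond to N5. The three fluorine atoms stand on the carbon next to C9. N5 carries the positive formal charge and is bonded to S7, which carries the negative formal charge and bears no other group. In the nitrile, C1 is triply bonded to N6, a terminal atom with no substituent. C1 is also bonded to the oxazole carbon that lies between the ring oxygen and the ring nitrogen. That ring has five members: three carbons, one nitrogen and one oxygen. Its other two carbons bear only hydrogen, and none of its bonds stands among those that change.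

Two bonds form between the molecules. C9-N6 forms between the carbon end of the nitrile sulfide and the nitrogen of the cyano group. S7-C1 forms between the sulfur end and the cyano carbon. No bond breaks in the drawing. C9-N5 and N6-C1 are both triple as drawn on the reactant side; on the product side both stand as bonds of the new ring, with C9 still joined to N5 and C1 still joined to N6. N5 and S7 also stay joined. The new ring has five members, read around it as C9, N5, S7, C1 and N6, and it holds two carbons, two nitrogens and one sulfur. The product is drawn with no formal charges. N6 sits between C9 and C1, and S7 sits between N5 and C1. In the product C9 still bears the trifluoromethyl group, and C1 still bears the oxazole ring.

A bond's progress is the share made of its change in Wiberg bond order from end to end of the path; the energies, electronic, in the gas phase, at B3LYP-D3(BJ)/def2-SVP, count from the complex of the two partners. 8.1 kcal/mol is the barrier, -58.0 kcal/mol the reaction energy. The saddle point has C9-N6 at 2.19 Å (bond order 0.22) and S7-C1 at 2.65 Å (bond order 0.22). The 55 steps of its class, computed alike, have a median of 20% for how far the two forming bonds have come at the saddle point, and eight of ten lie between 17% and 22%; here it is 18% on the mean: this step lies at the lower edge of that span, within a point of its end. Cut in two at their median reaction energy, -51.7 kcal/mol, these steps part so: the more downhill half has its saddle points at a median of 18%, the other half at 21%: in this class the bonds have come less far at the saddle points of the more downhill steps; this step is of the more downhill half. Three classes computed alike, in the order of their median reaction energies, each with that median and with the median of how far the bonds have come at its saddle points: this step's own class, 55 steps: -51.7 kcal/mol, 20%; 190 steps of the kind a propargyl Claisen-type [3,3]-sigmatropic rearrangement to an allene: -24.2 kcal/mol, 38%; 494 steps of the kind a retro-hetero-Diels-Alder loss of carbon dioxide from a 3,6-dihydro-2-pyranone to a diene: -0.4 kcal/mol, 53%. Within 3 points of the median of this step's class: there lie eight of ten or more of its steps, and so much a next step of the class has to allow for; less far the more downhill that next step is.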